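`C[N-:3][N+:8]#[C:7]c1ccc([N+](=O)[O-])cc1.FC(F)(F)[C:4]#[N:6]`

C7-N6 and N3-C4 are the two bonds that have to form in `C[N-:3][N+:8]#[C:7]c1ccc([N+](=O)[O-])cc1.FC(F)(F)[C:4]#[N:6]>>C[n:3]1[n:8][c:7](-c2ccc([N+](=O)[O-])cc2)[n:6][c:4]1C(F)(F)F`. C7-N8 and N6-C4 are drawn as triple bonds on the left and stand inside a ring on the right; every atom pair bonded on the left stays bonded on the right. The step drawn here, read from left to right, is a 1,3-dipolar cycloaddition of a nitrile imine to a cyano group. Of the two reactants, partner A is `C[N-:3][N+:8]#[C:7]c1ccc([N+](=O)[O-])cc1`, which bears N3, C7 and N8, and partner B is `[N:6]#[C:4]C(F)(F)F`, which bears C4 and N6. In partner A, N8 stands between N3 and C7, and it carries the formal positive charge, while N3 carries the formal negative charge. A methyl group sits on N3, and a phenyl ring with a nitro group opposite its point of attachment sits on C7. In partner B, the trifluoromethyl group sits on C4, and N6 has no substituent. The product is a five-membered ring of three nitrogen atoms and two carbon atoms.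

These structures raise several questions. Does the step pass through an intermediate, or is there a single saddle point between the two sides? How far apart are the reacting atoms at that saddle point? Does one new bond run ahead of the other? Which partner gives up electrons, and what does each partner pay to reach its new shape?

The saddle point has a single imaginary frequency of 233i cm-1, and the path runs in one stage. Its geometry has C7-N6 at 2.35 Å and N3-C4 at 2.16 Å at the transition state. The closed ring has a C7-N6 distance of 1.37 Å at the product end of the path and an N3-C4 distance of 1.36 Å.

How far has each new bond come? Here bond orders are Wiberg bond orders in the IAO basis and charges are IAO charges. The saddle point has a C7-N6 bond order of 0.18 at the transition state and an N3-C4 bond order of 0.24. Along the path, C7-N6 has made 13% of its change in bond order, and N3-C4 has made 18% of its change in bond order. N3-C4 and C7-N6 are about equally far along at the transition state, with a synchronicity of 0.85 at the transition state. The bonds drawn triple on the left have a C7-N8 bond order of 2.11 at the transition state and an N6-C4 bond order of 2.64. Where on the path does this structure lie? In the calculation, this is an early transition state.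

Which way does charge move between the two molecules? Partner A has given up 0.16 e of charge at the transition state.

Energies come next. The setting, unless another is named: electronic energy, B3LYP-D3(BJ)/def2-SVP, the gas phase, with a barrier measured from the separated molecules. Of the two possible pairings of frontier orbitals, the gap from the HOMO of partner A to the LUMO of partner B, 5.1 eV, is smaller than the gap from the HOMO of partner B to the LUMO of partner A, 8.0 eV. What does it cost to bend each partner into shape? The electronic distortion energy of partner A at B3LYP-D3(BJ)/def2-SVP in the gas phase, 10.7 kcal/mol, is larger than that of partner B, 5.1 kcal/mol. How high is the barrier once the interaction between the bent partners is counted? The 10.7 kcal/mol of electronic energy to distort partner A, the 5.1 kcal/mol of electronic energy to distort partner B and the electronic interaction energy of -19.9 kcal/mol between them add up to the barrier of -4.1 kcal/mol in electronic energy above the separated molecules at B3LYP-D3(BJ)/def2-SVP in the gas phase. A second starting point is the complex of the two partners, and from it the calculation gives a 5.2 kcal/mol barrier at B3LYP-D3(BJ)/def2-SVP in the gas phase, in electronic energy, above the complex of the two partners. Counted from the complex of the two partners the barrier in electronic energy at B3LYP-D3(BJ)/def2-SVP in the gas phase is 9.3 kcal/mol higher than counted from the separated molecules. The depth of the complex is no sharp number here: in a double-zeta basis close partners borrow each other's basis functions, and that lowers both the complex and the transition state by a few kcal/mol against the separated molecules. The minus sign means that the saddle point lies below the separated molecules, which first bind to the complex. Where does the step end? The closed ring lies at a -95.1 kcal/mol reaction energy at B3LYP-D3(BJ)/def2-SVP in the gas phase, in electronic energy, between the separate, relaxed molecules of the two sides.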